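In `F[C:2]([CH:7]=[CH2:4])=[CH2:3].CSC1=CC(=O)[CH:5]=[CH:8]C1=O>>CSC1=CC(=O)[C@H:5]2[CH2:4][CH:7]=[C:2](F)[CH2:3][C@H:8]2C1=O` two bonds have to be made, C4-C5 and C3-C8, and none has to be broken outright. Between the drawn structures, C4-C7, C2-C3 and C5-C8 each drop to a single bond, and C7-C2 rises to a double bond. As drawn, from left to right, this step is a Diels-Alder reaction. The new ring as drawn runs through C4, C5, C8, C3, C2 and C7, and the fluorine stays on C2. The transition state is endo.

How high is the barrier at this one saddle point? And what does the number stand for, given that a single saddle point can be quoted in several ways? A convention has to come before any value. The setting, unless another is named: electronic energy, ωB97M-V/def2-TZVP//B3LYP-D3(BJ)/def2-SVP, the gas phase, with a barrier measured from the separated molecules. On that footing the calculation arrives at a barrier of 14.7 kcal/mol at ωB97M-V/def2-TZVP//B3LYP-D3(BJ)/def2-SVP in the gas phase, in electronic energy, above the separated molecules.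

The kinds of energy can now be taken in turn, starting from this bare electronic value. The zero-point term comes next, and with it the saddle point stands at a barrier of 16.2 kcal/mol at ωB97M-V/def2-TZVP//B3LYP-D3(BJ)/def2-SVP in the gas phase, in electronic energy with zero-point energy, above the separated molecules. Seen as a shift, going from electronic energy to electronic energy with zero-point energy at B3LYP-D3(BJ)/def2-SVP in the gas phase raises the barrier, counted from the separated molecules, by 1.5 kcal/mol.

The enthalpy of activation is the enthalpy of the saddle point minus the enthalpy of the separated reactants. For this step the calculation reports a barrier of 15.5 kcal/mol at ωB97M-V/def2-TZVP//B3LYP-D3(BJ)/def2-SVP in the gas phase, in enthalpy, above the separated molecules. As a shift, going from electronic energy to enthalpy at B3LYP-D3(BJ)/def2-SVP in the gas phase moves the barrier, counted from the separated molecules, by 0.8 kcal/mol: the two values count as about the same.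

Free energy is the next kind, and here the same saddle point carries a barrier of 29.8 kcal/mol at ωB97M-V/def2-TZVP//B3LYP-D3(BJ)/def2-SVP in the gas phase, in free energy (harmonic, 1 atm), above the separated molecules. Taken as a shift, going from electronic energy to free energy (harmonic, 1 atm) at B3LYP-D3(BJ)/def2-SVP in the gas phase raises the barrier, counted from the separated molecules, by 15.1 kcal/mol. The treatment of the low modes is a further choice, and it yields a barrier of 30.5 kcal/mol at ωB97M-V/def2-TZVP//B3LYP-D3(BJ)/def2-SVP in the gas phase, in free energy (low modes after Grimme, 1 atm), above the separated molecules. Taken the same way, going from electronic energy to free energy (low modes after Grimme, 1 atm) at B3LYP-D3(BJ)/def2-SVP in the gas phase raises the barrier, counted from the separated molecules, by 15.8 kcal/mol. The standard state is the remaining choice. With the harmonic treatment the value becomes a barrier of 27.9 kcal/mol at ωB97M-V/def2-TZVP//B3LYP-D3(BJ)/def2-SVP in the gas phase, in free energy (harmonic, 1 M), above the separated molecules, and going from electronic energy to free energy (harmonic, 1 M) at B3LYP-D3(BJ)/def2-SVP in the gas phase raises the barrier, counted from the separated molecules, by 13.2 kcal/mol. With the low modes after Grimme the value becomes a barrier of 28.6 kcal/mol at ωB97M-V/def2-TZVP//B3LYP-D3(BJ)/def2-SVP in the gas phase, in free energy (low modes after Grimme, 1 M), above the separated molecules, and going from electronic energy to free energy (low modes after Grimme, 1 M) at B3LYP-D3(BJ)/def2-SVP in the gas phase raises the barrier, counted from the separated molecules, by 13.9 kcal/mol.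

The geometries can also stay fixed while the level of theory changes. On the geometries optimised at B3LYP-D3(BJ)/def2-SVP, the saddle point's and those of the minima on both sides, the barrier in electronic energy above the separated molecules in the gas phase comes to 8.0 kcal/mol at B3LYP-D3(BJ)/def2-SVP, 20.5 kcal/mol at B3LYP/6-31G(d), 14.3 kcal/mol at M06-2X/def2-TZVP, 16.1 kcal/mol at ωB97X-D/def2-TZVP and 14.7 kcal/mol at ωB97M-V/def2-TZVP. Each of the single-point levels can be set against the level of the geometry. For the first, from B3LYP-D3(BJ)/def2-SVP to B3LYP/6-31G(d)//B3LYP-D3(BJ)/def2-SVP the barrier, counted from the separated molecules, rises by 12.5 kcal/mol; both barriers are in electronic energy in the gas phase. For the second, from B3LYP-D3(BJ)/def2-SVP to M06-2X/def2-TZVP//B3LYP-D3(BJ)/def2-SVP the barrier, counted from the separated molecules, rises by 6.3 kcal/mol; both barriers are in electronic energy in the gas phase. For the third, from B3LYP-D3(BJ)/def2-SVP to ωB97X-D/def2-TZVP//B3LYP-D3(BJ)/def2-SVP the barrier, counted from the separated molecules, rises by 8.1 kcal/mol; both barriers are in electronic energy in the gas phase.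

Where does the step lead? The geometry's own level has a reaction energy of -36.4 kcal/mol at B3LYP-D3(BJ)/def2-SVP in the gas phase, in electronic energy, between the minima at the two ends of the path. The step has a reaction energy of -40.3 kcal/mol at ωB97M-V/def2-TZVP//B3LYP-D3(BJ)/def2-SVP in the gas phase, in electronic energy, between the minima at the two ends of the path.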